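At the reactant end of the path, before any bond has started to change, there are two separate molecules, and the whole step as drawn is `[CH2:4]=[S+:1][O-:9].C[C:7](C)=[CH:5]C(F)F>>C[C:7]1(C)[CH2:4][S:1][O:9][C@@H:5]1C(F)F`. The step drawn here, read from left to right, is a 1,3-dipolar cycloaddition of a sulfine (a thiocarbonyl oxide) to an alkene.

Take the sulfine on its own. It is a chain of three atoms. C4 is a methylene end, carrying two hydrogens, and it is double-bonded to S1. S1 carries the formal plus charge and is joined to O9, the other end of the chain, which carries the formal minus charge. The molecule has no other groups.

Now the alkene. Its double bond runs between C7 and C5, and the two carbons are substituted differently. C7 bears two methyl groups and no hydrogen. C5 bears one hydrogen and a difluoromethyl group, with both fluorine atoms on the carbon right next to C5.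

The labels in the product show which end of the sulfine meets which end of the alkene. The methylene carbon C4 joins C7, the carbon with the two methyl groups, and O9 joins C5, the carbon with the difluoromethyl group. Those are the two new bonds: C4-C7 forms and O9-C5 forms. No bond is drawn as breaking. C4-S1 drops to a single bond, and C7-C5 drops to a single bond. The formal charges on S1 and O9 are gone from the drawn product.

Walk round the product and the ring reads C7, C4, S1, O9, C5 and back to C7: five atoms, made up of three carbons, one sulfur and one oxygen. C7 now has four carbon neighbours: its two methyl groups, C4 and C5. C4 is a ring methylene between C7 and S1. S1 has C4 and O9 as its neighbours. C5 carries O9, C7, its hydrogen and the difluoromethyl group, and it is drawn with a defined configuration.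

At the saddle point the reacting atoms form a ring of five atoms, and the shape of that transition state is exo.

Energies are electronic, at B3LYP-D3(BJ)/def2-SVP in the gas phase, counted from the complex of the two partners; how far a bond has come means the share made of its change in Wiberg bond order between the path's two ends. 18.5 kcal/mol is the barrier, -36.3 kcal/mol the reaction energy. The saddle point has C4-C7 at 2.17 Å (bond order 0.39) and O9-C5 at 2.22 Å (bond order 0.30). At the saddle point the two forming bonds have come 36% of their way on the mean; its class, 299 steps computed alike, has a median of 37%, with eight of ten from 33% to 39%: this step lies inside that span. Up to a reaction energy of -30.6 kcal/mol, their median, these steps make up the more downhill half, with saddle points at a median of 36%; the other half at 38%: in this class the bonds have come less far at the saddle points of the more downhill steps; this step is of the more downhill half. Three classes, computed alike and ordered by their median reaction energies, each with that median and, behind it, the median of how far the bonds have come at its saddle points: an allylboration of an aldehyde, 67 steps: -36.4 kcal/mol, 38%; this step's class, 299 steps: -30.6 kcal/mol, 37%; a loss of dihydrogen from a cyclohexa-1,4-diene to an arene, 45 steps: -3.4 kcal/mol, 47%. Eight of ten or more of the steps of this step's class keep within 4 points of its median; allow for as much on a next step of the class; less far the more downhill that next step is. A basis as small as def2-SVP describes oxidised sulfur poorly. On the same geometries the more reliable ωB97M-V/def2-TZVP gives this step a barrier of 27.1 kcal/mol and a reaction energy of -30.0 kcal/mol. At ωB97M-V/def2-TZVP the median reaction energy for this step's class would be about -27 kcal/mol in place of -30.6 kcal/mol.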